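One new bond has to be made in `CCC[C:2]([N-:6][N+:9]#[C:8]C)=[O:3]>>CCC[c:2]1[n:6][n:9][c:8](C)[o:3]1`, C8-O3, and none has to be broken. As drawn, from left to right, this step is a ring closure of an N-acyl nitrile imine to a 1,3,4-oxadiazole. Three further bonds change their order as drawn. C2-O3 drops to a single bond from the double bond of the carbonyl group. C8-N9 drops from a triple bond to a double bond. N6-C2 rises to a double bond. The nitrogen-nitrogen bond is drawn single on both sides. The reactant `C[C:8]#[N+:9][N-:6][C:2](=[O:3])CCC` is an open chain that carries two formal charges on adjacent atoms: N6 is negative and N9 is positive. Its atoms run in the order O3, C2, N6, N9, C8, so C8-O3 links the two ends of that chain. C2 is the carbonyl carbon, and besides O3 and N6 it bears a propyl group. C8 is the outer carbon of the triple bond, and besides N9 it bears a methyl group. Neither of these two carbons carries a hydrogen. O3 has one neighbour in the reactant, C2, and C8 has two, N9 and the methyl carbon. Reactant and product contain the same atoms: nothing enters or leaves, and no hydrogen moves from one atom to another. The product `CCC[c:2]1[n:6][n:9][c:8](C)[o:3]1` is a neutral five-membered ring in which O3 bridges C2 and C8, the two nitrogens stand side by side, and the propyl and methyl groups remain on C2 and C8. Geometries from B3LYP-D3(BJ)/def2-SVP; on them electronic energies in the gas phase, barriers from the reactant at its lowest located minimum. At M06-2X/def2-TZVP this step's barrier is 8.1 kcal/mol, at ωB97M-V/def2-TZVP 4.9 kcal/mol: a move by -3.2 kcal/mol. In its class, 97 steps computed alike, the same change comes to -3.2 kcal/mol in the median and to between -3.4 kcal/mol and -3.1 kcal/mol in eight of ten: this step lies inside that span. In eight of ten or more of these steps the class's median, added to the barrier at M06-2X/def2-TZVP, gave the barrier at ωB97M-V/def2-TZVP to within 0.2 kcal/mol: on a next step of the class computed alike allow for that much. For this step the sum is 4.9 kcal/mol and the barrier at ωB97M-V/def2-TZVP 4.9 kcal/mol: 0.0 kcal/mol apart, within the allowance; taken as it is, the barrier at M06-2X/def2-TZVP misses that at ωB97M-V/def2-TZVP by 3.2 kcal/mol; this step is one of the 97 steps counted.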